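Student: When you quote the barrier for this rearrangement, which number do you mean?

Tutor: Let us begin with what is drawn. The reactant `N#Cc1ccc[c:8]([N+:2]#[C-:7])c1` is a benzene ring that carries two groups. On ring carbon C8 sits an isocyanide group, joined to the ring through N2, which bears a formal positive charge; the end atom C7 is bonded to N2 alone and bears a formal negative charge. A cyano group sits on the ring in the meta position to C8, away from the reacting atoms. In the product `N#Cc1ccc[c:8]([C:7]#[N:2])c1` the same unit is turned round. The C8-C7 bond forms and the C8-N2 bond breaks, in the same step, while N2 and C7 stay joined to each other.

From the structures alone, a forecaster pictured the ring carbon bridging the two atoms of the triple bond on its way across. The forecaster reasoned that an aryl group would shift more easily than an alkyl group, because the ring's pi system could support the bridged arrangement. It thought that the meta cyano group should push the barrier up only slightly. For the reaction energy, the forecaster expected a strong release, since the formally charge-separated end carbon would give way to an ordinary nitrile. The forecaster argued that the remote cyano group should leave this energy nearly untouched.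

Now a number needs a convention: barriers are counted from the reactant at its lowest located minimum; unless something else is named they are given in electronic energy, in the gas phase, at ωB97M-V/def2-TZVP//B3LYP-D3(BJ)/def2-SVP. For this saddle point the calculation yields a barrier in electronic energy above the reactant at its lowest located minimum at ωB97M-V/def2-TZVP//B3LYP-D3(BJ)/def2-SVP in the gas phase that comes to 37.3 kcal/mol. The blind forecast of 38.0 kcal/mol for the barrier in electronic energy above the reactant at its lowest located minimum at ωB97M-V/def2-TZVP//B3LYP-D3(BJ)/def2-SVP in the gas phase was 0.7 kcal/mol too high, which counts as a hit. Across the whole step the molecule shows a reaction energy of -19.4 kcal/mol in electronic energy between the separate, relaxed molecules of the two sides at ωB97M-V/def2-TZVP//B3LYP-D3(BJ)/def2-SVP in the gas phase. On that energy, the blind forecast of -22.0 kcal/mol for the reaction energy in electronic energy between the separate, relaxed molecules of the two sides at ωB97M-V/def2-TZVP//B3LYP-D3(BJ)/def2-SVP in the gas phase was 2.6 kcal/mol too low.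

The starting point of the count comes next. Following the path back from the saddle point leads to a minimum of its own, and from it one finds a barrier in electronic energy above the minimum at the reactant end of the path at ωB97M-V/def2-TZVP//B3LYP-D3(BJ)/def2-SVP in the gas phase that comes to 37.3 kcal/mol.

Then the level of theory, on unchanged geometries: the barrier in electronic energy above the reactant at its lowest located minimum in the gas phase, always with the saddle point and the minima on both sides as optimised at B3LYP-D3(BJ)/def2-SVP, comes to 42.4 kcal/mol at B3LYP-D3(BJ)/def2-SVP, 39.1 kcal/mol at B3LYP/6-31G(d), 41.4 kcal/mol at PBE0-D3(BJ)/def2-SVP and 37.3 kcal/mol at ωB97M-V/def2-TZVP. Against the geometry's own level, going from B3LYP-D3(BJ)/def2-SVP to B3LYP/6-31G(d)//B3LYP-D3(BJ)/def2-SVP, in electronic energy in the gas phase, lowers the barrier, counted from the reactant at its lowest located minimum, by 3.3 kcal/mol.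

Finally the surroundings, in two models of each of two solvents. For acetonitrile, going from the gas phase to a conductor-like polarizable continuum model of acetonitrile at B3LYP-D3(BJ)/def2-SVP, in electronic energy, moves the barrier, counted from the reactant at its lowest located minimum, by 0.6 kcal/mol, which counts as about the same. With the other model, going from the gas phase to the SMD (solvation model based on density) continuum model of acetonitrile at B3LYP-D3(BJ)/def2-SVP, in electronic energy, moves the barrier, counted from the reactant at its lowest located minimum, by 0.3 kcal/mol, which counts as about the same. For toluene, going from the gas phase to a conductor-like polarizable continuum model of toluene at B3LYP-D3(BJ)/def2-SVP, in electronic energy, moves the barrier, counted from the reactant at its lowest located minimum, by 0.3 kcal/mol, which counts as about the same. In the remaining model, going from the gas phase to the SMD (solvation model based on density) continuum model of toluene at B3LYP-D3(BJ)/def2-SVP, in electronic energy, moves the barrier, counted from the reactant at its lowest located minimum, by 0.2 kcal/mol, which counts as about the same.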